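To the forecaster the reactant `[H]/[O+:5]=[C-:8]\[CH:6](C(N)=O)[CH2:9]O` looked like a carbene whose divalent carbon C8 was expected to take up the neighbouring hydroxymethyl carbon C9 in a shift from C6. As drawn, C8 carries a formal negative charge and is doubly bonded to the protonated oxygen O5, which carries the formal positive charge. C8 is joined to C6, and C6 bears the amide group and the methylene carbon C9 with its hydroxyl group. In the product `NC(=O)/[CH:6]=[C:8](\[OH:5])[CH2:9]O` C9 is attached to C8. The C9-C8 bond forms and the C9-C6 bond breaks. In the drawn structures C8-O5 drops to a single bond and C8-C6 rises to a double bond. The three carbons C6, C8 and C9 are the reacting atoms, and they close a ring of three atoms at the transition state.

The forecaster reasoned that the electron pair of the bond from C6 to the migrating carbon would move into the vacant orbital on C8, while the lone pair on C8 would become the new pi bond to C6. The forecaster pictured a bridged arrangement in which C9 would sit over the axis between C6 and C8. The forecaster argued that donation from O5 would partly fill the vacant orbital on C8 and should therefore make the climb harder than for a carbene lacking such an oxygen. The forecaster thought that the amide group on C6 would also work against the migration, since C6 was expected to take on positive character as its bond to C9 loosens. Against this the forecaster reasoned that turning a carbene into a closed-shell conjugated enol should release a great deal of energy. The forecaster inferred that the transition state would therefore lie on the reactant side, with the breaking bond expected to be stretched only slightly and the forming bond expected to be still long. The barrier was guessed by weighing the stabilisation of the carbene against that driving force.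

The geometry comes first. The migrating carbon starts from a C9-C6 distance of 1.54 Å at the reactant end of the path. The optimised saddle point has a C9-C8 distance of 1.95 Å at the transition state. The forecast of 2.05 Å for C9-C8 is 0.10 Å longer than the calculated value and counts as a hit. The bond on the other side of the triangle appears with a C9-C6 distance of 2.02 Å. For this breaking bond, the forecast of 1.85 Å for C9-C6 is 0.17 Å shorter than the calculated value.

How far the bonds have changed is a matter of bond orders; bond orders are Wiberg bond orders in the IAO basis and charges are IAO charges, at B3LYP-D3(BJ)/def2-SVP. In the calculation C9-C8 stands at 41% of its change in bond order at the transition state, and C9-C6 stands at 55% of its change in bond order. For the pair as a whole, the two forming and breaking bonds have made 48% of their change in bond order on average. As to where the saddle point lies along the path, the blind forecast that the transition state would be early does not hold: the transition state is central.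

The energies remain. For these, the level is ωB97M-V/def2-TZVP//B3LYP-D3(BJ)/def2-SVP in the gas phase and the energies are given in electronic energy, unless something else is named; a barrier is counted from the minimum at the reactant end of the path. Between reactant and enol the calculation finds a -52.5 kcal/mol reaction energy in electronic energy between the minima at the two ends of the path at ωB97M-V/def2-TZVP//B3LYP-D3(BJ)/def2-SVP in the gas phase. The shift of C9 meets a barrier in electronic energy above the minimum at the reactant end of the path at ωB97M-V/def2-TZVP//B3LYP-D3(BJ)/def2-SVP in the gas phase that comes to 33.9 kcal/mol. The blind forecast of 25.0 kcal/mol for the barrier in electronic energy above the minimum at the reactant end of the path at ωB97M-V/def2-TZVP//B3LYP-D3(BJ)/def2-SVP in the gas phase lies 8.9 kcal/mol under the calculated value.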